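The bonds to be made and broken can be read from the drawn reaction `C[S@:2](=[O:1])[CH2:8][CH2:7]C(F)(F)C(F)(F)F>>C[S:2][OH:1].FC(F)(F)C(F)(F)[CH:7]=[CH2:8]`: H7-O1 forms, while H7-C7 and C8-S2 break. As drawn, from left to right, this step is a sulfoxide syn elimination. The left side holds one molecule, a sulfoxide with a defined configuration at sulfur. Its stereocentre S2 carries a methyl group, the oxygen O1 and the chain carbon C8. C8 is a methylene carbon bonded to S2, and its neighbour C7 is a second methylene carbon. One of the two hydrogens on C7 is the named H7, and C7 also bears the pentafluoroethyl group. The reacting atoms O1 and H7 are not bonded to each other in the sulfoxide: O1 is attached to S2, and H7 to C7. The right side holds two separate molecules. One is methanesulfenic acid, in which the former H7 is bonded to O1 and the sulfur-oxygen bond, drawn double in the sulfoxide, is drawn single. The stereocentre of the sulfoxide has no counterpart in this molecule. The other is a fluorinated alkene, in which C7-C8 rises to a double bond. C8 is its methylene end, and C7 carries one hydrogen.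

A single level serves throughout, B3LYP-D3(BJ)/def2-SVP in the gas phase, for geometries and harmonic frequencies too; the class is one in which one molecule becomes two; each reaction energy is the difference between the separate, relaxed molecules of the two sides: what the product side has, less what the reactant side has. The correction of this step is -2.9 kcal/mol: its reaction energy is 14.8 kcal/mol in electronic energy and 11.9 kcal/mol with zero-point energy. The correction is a change in zero-point energy, the energy that every vibration keeps even at absolute zero: two molecules made from one have fewer vibrations together than the one had. Over all 8,144 computed steps in which one molecule becomes two, whatever their class, none larger than 24 non-hydrogen atoms, the corrections centre on a median of -3.8 kcal/mol, with four in five between -5.0 kcal/mol and -2.4 kcal/mol; so a step of no known class is estimated by its electronic reaction energy less 3.8 kcal/mol, with 1.4 kcal/mol as the margin. The 93 steps counted for this class have their median correction at -2.9 kcal/mol, and four in five of the corrections lie between -3.2 kcal/mol and -2.5 kcal/mol; the step told here stands inside that range. With the class known, take 2.9 kcal/mol off a further step's electronic reaction energy to get the one with zero-point energy, with a margin of 0.4 kcal/mol, as far as that range reaches from the median; the two margins come from how far the corrections scatter; the error of the level itself is in neither. The coarser rule, worked on this step, gives 11.0 kcal/mol where the calculation has 11.9 kcal/mol: 0.9 kcal/mol apart, inside the coarser rule's margin of 1.4 kcal/mol. The class's rule on this step: 14.8 kcal/mol less 2.9 kcal/mol gives 11.9 kcal/mol, which is the computed value to the tenth; the nearer estimate is the class's.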